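Before any energy is asked for, what does the drawing itself say? The reaction of the acetamido member is `CC(=O)Nc1c[cH:7][cH:3][cH:6][c:8]1[O:1][CH2:4][CH:5]=[CH2:2]>>CC(=O)NC1=C[CH:7]=[CH:3][C@@H:6]([CH2:2][CH:5]=[CH2:4])[C:8]1=[O:1]`, and the isopropoxy member starts from `[CH2:2]=[CH:5][CH2:4][O:1][c:8]1[cH:6][cH:3][cH:7]cc1OC(C)C`. In both, an allyl group sits on O1, and O1 sits on the ring carbon C8. C6-C2 forms, O1-C4 breaks, C2-C5 drops to a single bond, C4-C5 and C8-O1 rise to double bonds, and the ring loses its aromaticity. The one change lies on the other ring neighbour of C8, the carbon that is not C6: one member carries its acetamido group there, the other its isopropoxy group. That carbon is bonded to C8 and gains or loses no bond as drawn.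

What should a group placed there do? The forecaster reasoned that O1 would take on negative charge on the way to the transition state. Anything that eased that charge should bring the barrier down. The forecaster expected the hydrogen on the amide nitrogen to reach toward O1 and to hold it more tightly along the path. The forecaster reasoned that the isopropoxy group would offer no such hydrogen and that its lone pairs might even repel the charge. The forecaster concluded that the acetamido member would have the lower barrier and guessed a size for the gap.

The level is ωB97M-V/def2-TZVP//B3LYP-D3(BJ)/def2-SVP in the gas phase, the energies are given in electronic energy and a barrier is counted from the reactant at its lowest located minimum, unless something else is named. The blind forecast that the acetamido member would have the lower barrier holds: the barrier in electronic energy above the reactant at its lowest located minimum at ωB97M-V/def2-TZVP//B3LYP-D3(BJ)/def2-SVP in the gas phase for the acetamido member, 36.0 kcal/mol, is lower than that for the isopropoxy member, 38.1 kcal/mol. On the size of the difference, the blind forecast of 2.5 kcal/mol for the gap by which the acetamido member would lie below the other, both barriers taken in electronic energy above the reactant at its lowest located minimum at ωB97M-V/def2-TZVP//B3LYP-D3(BJ)/def2-SVP in the gas phase, came out 0.4 kcal/mol too large, which counts as a hit. Stated from one member to the other, the barrier in electronic energy above the reactant at its lowest located minimum at ωB97M-V/def2-TZVP//B3LYP-D3(BJ)/def2-SVP in the gas phase of the isopropoxy member lies 2.1 kcal/mol above that of the acetamido member.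

An energy gap leaves open what the saddle points look like, and that has to be checked bond by bond. For progress along a bond, bond orders are Wiberg bond orders in the IAO basis, at B3LYP-D3(BJ)/def2-SVP. How long are the two reacting bonds? The acetamido member shows C6-C2 at 2.28 Å and O1-C4 at 2.16 Å at the transition state of the acetamido member. The isopropoxy member shows C6-C2 at 2.23 Å and O1-C4 at 2.14 Å at the transition state of the isopropoxy member.

Does the breaking bond, O1-C4, tell the members apart at all? In the calculation, the two members are about the same in the O1-C4 distance, the share of its change in bond order that C6-C2 has made and the share of its change in bond order that O1-C4 has made, all at the transition state. Then the forming bond: what of C6-C2? C6-C2 at the transition state of the isopropoxy member, 2.23 Å, is shorter than that bond at the transition state of the acetamido member, 2.28 Å.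

Within each member, which bond has gone further? At the transition state of the acetamido member, C6-C2 is less advanced than O1-C4, and O1-C4 is further along than C6-C2 at the transition state of the isopropoxy member. Where along the path do the saddle points stand? The transition state is central in both members.

Where does the step end? The reaction energy in electronic energy between the reactant and the product, each at its lowest located minimum at ωB97M-V/def2-TZVP//B3LYP-D3(BJ)/def2-SVP in the gas phase for the acetamido member, 5.1 kcal/mol, is lower than that for the isopropoxy member, 7.3 kcal/mol.

One question remains: what does the geometry's own level give for the two barriers? The barrier in electronic energy above the reactant at its lowest located minimum at B3LYP-D3(BJ)/def2-SVP in the gas phase for the acetamido member, 29.4 kcal/mol, is lower than that for the isopropoxy member, 31.9 kcal/mol.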